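`CC(C)C[C@@:1]1([O:6]C)[N:2]=[N:8]1`

What changes between the two sides of this step, bond by bond?

Start at C1 in `CC(C)C[C@@:1]1([O:6]C)[N:2]=[N:8]1`: this carbon bears a methoxy group through O6, an isobutyl group through its methylene carbon, and the two ring nitrogens N2 and N8. The whole reaction is `CC(C)C[C@@:1]1([O:6]C)[N:2]=[N:8]1>>CC(C)C[C:1][O:6]C.[N:2]#[N:8]`. As drawn, from left to right, this step is a loss of dinitrogen from a diazirine to a carbene. The left side is one molecule, with a three-membered ring of C1, N2 and N8 in which N2 and N8 are doubly bonded. The right side is two molecules. One is the carbene `CC(C)C[C:1][O:6]C`, where C1 has just two bonded neighbours, O6 and the methylene carbon. The other is dinitrogen, `[N:2]#[N:8]`, made of N2 and N8 alone. C1-N2 and C1-N8 are gone on the product side, and no bond joins atoms that were apart. N2-N8, drawn double in the ring, rises to a triple bond.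

All energies are electronic energies in the gas phase; a reaction energy is the difference between the separate, relaxed molecules of the two sides; both levels are run on one set of geometries, from B3LYP-D3(BJ)/def2-SVP. From B3LYP/def2-SVP to B3LYP-D3(BJ)/def2-SVP this step's reaction energy goes from 0.8 kcal/mol to 4.4 kcal/mol: the reaction energy shifts by +3.6 kcal/mol. Within the class, over 107 counted steps, the same change of level shifts the reaction energy by +3.3 kcal/mol in the median, by +2.5 kcal/mol to +4.5 kcal/mol in eight of ten; this step, one of those counted, lies inside that span. Given a further step of the class, the class's rule gives that step's reaction energy at B3LYP-D3(BJ)/def2-SVP as the one at B3LYP/def2-SVP plus 3.3 kcal/mol, allowing 1.2 kcal/mol (how far that span reaches from its median); the margin is on the shift between the two levels alone, not on how accurate either level is. On this step: 0.8 kcal/mol plus 3.3 kcal/mol gives 4.1 kcal/mol, where B3LYP-D3(BJ)/def2-SVP gives 4.4 kcal/mol; the difference, 0.3 kcal/mol, is inside the margin. On the same geometries the more reliable ωB97M-V/def2-TZVP gives this step a reaction energy of -2.0 kcal/mol. In electronic energy the step is therefore downhill, not uphill.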